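Look at the two drawings before anything else, and you will see which groups sit where. Both reactions use the same diene, `[CH2:4]=[CH:6][C:1](=[CH2:3])Cl`: C1 carries the chlorine, and C3 and C4 are its two ends. The other partner is a five-membered ring ketone, `C[C:8]1=[CH:2]CCC1=O` in the methyl member and `O=C1CC[CH:2]=[C:8]1Br` in the bromo member. Where is the one change? It stands on C8, a carbon of the ring double bond C8-C2, right beside the carbonyl carbon. That is an atom that takes on a new bond: C4-C8 forms, C3-C2 forms, and C8-C2 drops to a single bond, as do C4-C6 and C1-C3, while C6-C1 rises to a double bond. The reacting atoms make a ring of six atoms at the transition state, endo in both members.

What should a swap of methyl for bromine do here? The forecaster thought the room the two groups take up should roughly cancel. It reasoned that the electronic difference would decide the matter. A methyl group on C8 should push electron density into the double bond and weaken its match with the diene. A bromine on C8 should withdraw electron density and keep the double bond electron-poor. The forecaster concluded that the bromo member would have the lower barrier, and it judged how large the gap would be.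

What follows is electronic energy at ωB97M-V/def2-TZVP on geometries from B3LYP-D3(BJ)/def2-SVP in the gas phase wherever nothing else is named, with each barrier counted from the separated molecules. The blind forecast that the bromo member would have the lower barrier holds: the barrier in electronic energy above the separated molecules at ωB97M-V/def2-TZVP//B3LYP-D3(BJ)/def2-SVP in the gas phase for the bromo member, 19.1 kcal/mol, is lower than that for the methyl member, 21.1 kcal/mol. On the size of the gap, the blind forecast of 3.0 kcal/mol for the gap by which the bromo member would lie below the other, both barriers taken in electronic energy above the separated molecules at ωB97M-V/def2-TZVP//B3LYP-D3(BJ)/def2-SVP in the gas phase, came out 1.0 kcal/mol too large, which counts as a hit. From the methyl member to the bromo member, in the calculation, the barrier in electronic energy above the separated molecules at ωB97M-V/def2-TZVP//B3LYP-D3(BJ)/def2-SVP in the gas phase of the bromo member lies 2.0 kcal/mol below that of the methyl member.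

Now go to the two transition states and take them one at a time. The bond orders are of Wiberg's kind, in the IAO basis and the charges are IAO charges, at B3LYP-D3(BJ)/def2-SVP. The group stands on C8, and C4-C8 is the bond to ask about, then C3-C2. How do these two stand in each member? At the transition state of the methyl member, C3-C2 is further along than C4-C8. C3-C2 is further along than C4-C8 at the transition state of the bromo member. And where on the path do you find these structures? The transition state is early in both members. You will want the remaining numbers at the forming bonds side by side. The two members are about the same in the share of its change in bond order that C4-C8 has made, the share of its change in bond order that C3-C2 has made, the charge on C4, the charge on C3 and the charge on C2, all at the transition state. Now put your finger on C8, the atom with the group on it. What charge sits there? In the computed structures, the charge on C8 at the transition state of the bromo member, -0.15 e, is more negative than that at the transition state of the methyl member, -0.04 e.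

Where does each reaction end, once the new ring is closed? Here the calculation says that the reaction energy in electronic energy between the separate, relaxed molecules of the two sides at ωB97M-V/def2-TZVP//B3LYP-D3(BJ)/def2-SVP in the gas phase for the bromo member, -45.4 kcal/mol, is lower than that for the methyl member, -41.2 kcal/mol. A second pair of barriers remains for you to set beside the one above. The barrier in electronic energy above the separated molecules at B3LYP-D3(BJ)/def2-SVP in the gas phase for the bromo member, 11.4 kcal/mol, is lower than that for the methyl member, 13.8 kcal/mol.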